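Start with the drawing and the groups on its reacting atoms: `Fc1ccccc1[C:5]#[N+:8][S-:6].CO[C:1]#[CH:3]>>CO[c:1]1[c:5](-c2ccccc2F)[n:8][s:6][cH:3]1`.

As drawn, from left to right, this step is a 1,3-dipolar cycloaddition of a nitrile sulfide to an alkyne.

In the nitrile sulfide, C5 carries a phenyl ring, and that ring has a fluorine on the carbon next to the one bonded to C5, so the fluorine stands ortho. C5 is triply bonded to N8, which carries a formal plus charge and no group of its own. N8 is bonded to S6, which carries a formal minus charge and also has no other substituent. So the chain runs C5, N8, S6, with the aryl group at one end and a bare sulfur at the other.

In the alkyne, C1 carries a methoxy group through its oxygen and C3 carries a hydrogen, so one alkyne carbon is substituted and the other is terminal. The two are joined by a triple bond.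

Two bonds form, and they join the ends of the chain to the alkyne carbons. C5-C1 forms, linking the carbon with the aryl group to the carbon with the methoxy group. S6-C3 forms, linking the sulfur to the carbon with the hydrogen. Nothing breaks, and every atom of both molecules ends up in the product. C5-N8 and C1-C3 remain bonds between the same atoms: each is a triple bond as drawn on the left and a ring bond as drawn on the right.

What is new in the product is a five-membered ring of three carbons, one nitrogen and one sulfur, with the fluorophenyl ring and the methoxy group on neighbouring carbons, a hydrogen on the carbon next to sulfur, and no formal charges left.

Both barriers count from the separated molecules, at B3LYP-D3(BJ)/def2-SVP, with geometries and harmonic frequencies of that level, as ideal gases at 298.15 K and 1 atm each; in this class two molecules meet at the saddle point.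

The Gibbs free energy of activation is the electronic barrier plus the changes in zero-point energy and thermal enthalpy, plus the entropy term, which is minus the temperature times the change in entropy.

This reaction's barrier: 7.9 kcal/mol in electronic energy, 20.4 kcal/mol in free energy; the correction is +12.5 kcal/mol.

The entropy term alone comes to +12.4 kcal/mol: at the saddle point two molecules move as one unit, and free motion has turned into vibration.

Over 337 counted reactions of the class: a median of +12.0 kcal/mol, +10.6 kcal/mol to +13.8 kcal/mol for four in five; here it lies inside that range.

Adding 12.0 kcal/mol to the electronic barrier of each of these reactions gave the one in free energy to within 1.8 kcal/mol in at least four cases in five: the margin to keep.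

This reaction's own sum, 19.9 kcal/mol, misses the computed 20.4 kcal/mol by 0.5 kcal/mol: inside the margin.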